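Which bonds change in the step `c1coc([C@H:9]2[CH:2]=[CH:4][CH2:3][CH:1]=[CH:11]2)c1>>c1coc(-[c:9]2[cH:2][cH:4][cH:3][cH:1][cH:11]2)c1.[H][H]`, and what reaction energy goes with that change?

As drawn, from left to right, this step is a loss of dihydrogen from a cyclohexa-1,4-diene to an arene.

On the reacting carbon C9 sit H9 and a furan ring, attached through the furan carbon next to the ring oxygen. The other reacting carbon, C3, is a methylene group that bears H3 and a second hydrogen, and it stands opposite C9 in the six-membered ring. C9 and C3 each stand next to both ring double bonds, C2-C4 and C1-C11. The reactant `[CH:4]1=[CH:2][CH:9](c2ccco2)[CH:11]=[CH:1][CH2:3]1` is one molecule, a cyclohexadiene ring carrying the furan ring. On the product side stand two molecules: the phenylfuran `[cH:3]1[cH:4][cH:2][c:9](-c2ccco2)[cH:11][cH:1]1`, whose benzene ring is built from C9, C2, C4, C3, C1 and C11, and dihydrogen `[H][H]`. The one new bond is H9-H3, between the hydrogen taken from C9 and the hydrogen taken from C3. The bonds C9-H9 and C3-H3 are lost. Within the ring, C9-C2, C9-C11, C4-C3 and C3-C1, drawn single in the reactant, gain double-bond character in the benzene ring. The drawn double bonds C2-C4 and C1-C11 of the reactant become bonds of that benzene ring.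

Energies, geometries and harmonic frequencies alike come from B3LYP-D3(BJ)/def2-SVP, gas phase; throughout this class one molecule becomes two; the two reaction energies told here are taken between the separate, relaxed molecules of the two sides, as the product side's energy less the reactant side's; 298.15 K, every species an ideal gas at 1 atm. In electronic energy the reaction energy is -8.1 kcal/mol, in free energy -21.7 kcal/mol: this step's correction comes to -13.6 kcal/mol. One molecule ends as two, so vibration has turned into free motion: the entropy term alone comes to -8.0 kcal/mol; beside the entropy term stands -5.6 kcal/mol of zero-point energy and thermal enthalpy. Whatever the class, over 8,144 computed steps in which one molecule becomes two, the largest with 24 non-hydrogen atoms, the correction has a median of -15.1 kcal/mol, and four in five lie between -17.1 kcal/mol and -13.3 kcal/mol; where no class is known, take 15.1 kcal/mol off the electronic reaction energy and keep a margin of 2.0 kcal/mol. The margin is too narrow for some kinds of splitting, though, which take off about 18 kcal/mol. Among 117 counted steps of this class the median correction is -13.8 kcal/mol; -15.3 kcal/mol to -13.3 kcal/mol holds four in five; this step lies inside that range. The reaction energy in free energy of a further step of this class is estimated by its electronic reaction energy less 13.8 kcal/mol, the margin being 1.5 kcal/mol, as far as that range reaches from the median; the two margins come from how far the corrections scatter; the error of the level itself is in neither. For this step the coarser estimate is -23.2 kcal/mol, the computed value -21.7 kcal/mol: 1.5 kcal/mol away, inside the coarser rule's margin of 2.0 kcal/mol. By the class's rule the estimate is -8.1 kcal/mol less 13.8 kcal/mol, or -21.9 kcal/mol: a gap of 0.2 kcal/mol to the computed -21.7 kcal/mol, inside that rule's margin of 1.5 kcal/mol; on this step the class's rule is the closer of the two.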